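`CC[C:8]1=[CH:5][C@@H:1]2CC[C@H:2]1[C:4]2=[O:7]`

Two bonds have to break: C1-C4 and C2-C4. No new bond is drawn anywhere. Everything else is a shift of bond order among atoms that stay joined. I write the reaction down so I can keep track of the atoms: `CC[C:8]1=[CH:5][C@@H:1]2CC[C@H:2]1[C:4]2=[O:7]>>CC[C:8]1=[CH:2]CC[CH:1]=[CH:5]1.[C-:4]#[O+:7]`.

Now the reactant, `CC[C:8]1=[CH:5][C@@H:1]2CC[C@H:2]1[C:4]2=[O:7]`. It is a bicycle: a six-membered carbon ring spanned by a one-carbon bridge. That bridge is C4, and it carries O7 as a ketone. C1 and C2 are the bridgeheads. The ring double bond is C5-C8, and the ethyl group stands on C8.

Next, the products. C4 leaves with O7 as carbon monoxide, `[C-:4]#[O+:7]`. The ring stays behind as `CC[C:8]1=[CH:2]CC[CH:1]=[CH:5]1`, a six-membered ring with two double bonds. I go through the changes one at a time. C1-C5 rises to a double bond. C8-C2 rises to a double bond. C5-C8 drops to a single bond. C4-O7 goes from the double bond of the ketone to the triple bond of carbon monoxide.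

Three questions are open. How high is the barrier? Where does the transition state lie? Do C1-C4 and C2-C4 change together or one after the other?

I settle my terms before I walk the path. What follows is electronic energy at B3LYP-D3(BJ)/def2-SVP in the gas phase wherever nothing else is named, with each barrier counted from the minimum at the reactant end of the path. Also, charges are IAO charges and bond orders are Wiberg bond orders in the IAO basis.

I begin at the reactant end and watch the two bonds that hold the bridge. 2% into the stretch of the path in which the bonds change, the electronic energy at B3LYP-D3(BJ)/def2-SVP in the gas phase stands at 8.2 kcal/mol above the minimum at the reactant end of the path; C1-C4 is 1.65 Å long (bond order 0.85), C2-C4 is 1.62 Å long (0.86).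

Now I go to the top of the path and ask where it sits. The transition state comes at 49% of the stretch of the path in which the bonds change, and judged by how far the bond changes have come, the transition state is central. I also want the overall form of the path. The path has a single stage.

Next, the height of that top. The calculation gives a 34.7 kcal/mol barrier in electronic energy above the minimum at the reactant end of the path at B3LYP-D3(BJ)/def2-SVP in the gas phase. Right beside it I put a 38.5 kcal/mol barrier in electronic energy above the minimum at the reactant end of the path at ωB97M-V/def2-TZVP//B3LYP-D3(BJ)/def2-SVP in the gas phase.

I move on past the transition state and look again at the two bridgeheads and the carbon they are letting go. 73% into the stretch of the path in which the bonds change, the electronic energy at B3LYP-D3(BJ)/def2-SVP in the gas phase stands at 28.6 kcal/mol above the minimum at the reactant end of the path; C1-C4 is 2.38 Å long (bond order 0.14), C2-C4 is 2.36 Å long (0.16).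

One question is left, the order of the two breaking bonds. I take each bond's midpoint on its own. C1-C4 is half changed at 43% of the stretch of the path in which the bonds change, and C2-C4 is half changed at 44% of that stretch. I commit to the answer for the whole path now. Along the path C1-C4 and C2-C4 change together.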